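Question: which bonds change in the step `[CH2:6]=[CH2:9].CC(C)[C:3](C)([C:7]#N)[OH:4]>>N#[C:7][CH2:9][CH3:6].CC(C)[C:3](C)=[O:4]`, and how is the barrier of such a step corrected?

The ring of atoms in which the bonds change at the saddle point has six members: C3, O4, H4, C6, C9 and C7, closed by C7 back to C3. The steps classed with this one are steps that start from two molecules, taken from a public data set and computed anew; they share one pattern of bonds with it: a carbon-carbon bond forms, a carbon-hydrogen bond forms, a carbon-carbon bond breaks, a hydrogen-oxygen bond breaks, a carbon-oxygen single bond becomes a double bond and a carbon-carbon double bond becomes a single bond. For the class it counts which bonds change and which of them share an atom, nothing else in the molecules; no member has more than 10 non-hydrogen atoms.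

One molecule is ethene, with C6 and C9 as its two methylene ends, joined by a double bond and each bearing two hydrogens and nothing else. The other is a cyanohydrin, a tertiary alcohol. Its C3 bears four groups: the hydroxyl oxygen O4, which carries H4; the cyano carbon C7, triple-bonded to its nitrogen; a methyl group; and an isopropyl group.

Two bonds break, both in the cyanohydrin: O4-H4 breaks and C3-C7 breaks. Two bonds form, both at the ethene carbons: C6-H4 forms and C9-C7 forms. H4 passes from O4 to C6, and the cyano group passes from C3 to C9. C9-C6 drops to a single bond, and C3-O4 rises to a double bond.

Two molecules leave the step. In propanenitrile, C9 now bears the cyano group and C6 bears a third hydrogen, the former H4. In methyl isopropyl ketone, C3 now bears O4 as a carbonyl oxygen.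

The two barriers told here count from the separated molecules; in this class two molecules meet at the saddle point; all at B3LYP-D3(BJ)/def2-SVP in the gas phase, the geometries and harmonic frequencies too. No vibration is ever at rest; what all of them keep at absolute zero is the zero-point energy, and its change enters the barrier. The electronic barrier of this step, 44.3 kcal/mol, becomes 42.6 kcal/mol with zero-point energy: the correction amounts to -1.7 kcal/mol. 67 steps of the class are counted: their median correction is -2.2 kcal/mol, and four of five run from -3.3 kcal/mol to -1.3 kcal/mol; this step's correction lies inside that range. With 2.2 kcal/mol taken off, the electronic barrier met the barrier with zero-point energy within 1.1 kcal/mol in at least four of five counted steps; the same serves for a further step of the class. 44.3 kcal/mol less 2.2 kcal/mol leaves 42.1 kcal/mol; computed: 42.6 kcal/mol; the gap, 0.5 kcal/mol, lies inside the margin.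

How often such an estimate holds was counted on some computed cases of the class; for further cases it may hold less often.

With the geometries unchanged, a better level, ωB97M-V/def2-TZVP, gives this step an electronic barrier of 57.6 kcal/mol.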